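`COC(=O)C[NH2+:7][BH3-:1].CC(C)(Br)[CH:2]=[O:8]`

Two bonds have to be made here, H7-O8 and H1-C2, and two have to be broken, H7-N7 and B1-H1, in the reaction `COC(=O)C[NH2+:7][BH3-:1].CC(C)(Br)[CH:2]=[O:8]>>COC(=O)C[NH:7][BH2:1].CC(C)(Br)[CH2:2][OH:8]`. The step drawn here, read from left to right, is a transfer of two hydrogens from an amine borane to a carbonyl group.

On the left stand two molecules. In `[BH3-:1][NH2+:7]CC(=O)OC` the atom N7 carries H7, a second hydrogen and a methylene group that leads to the ester group, and it is bonded to B1, which carries H1 and two other hydrogens. As drawn, N7 bears a formal positive charge and B1 a formal negative charge. In `CC(C)(Br)[CH:2]=[O:8]` the carbonyl carbon C2 carries one hydrogen and is double-bonded to O8, and its remaining neighbour is a carbon with a bromine and two methyl groups. Read off the drawing, H7 passes from N7 to O8, and H1 passes from B1 to C2. C2-O8 drops to a single bond. In `[BH2:1][NH:7]CC(=O)OC` N7 and B1 stand uncharged as drawn, and in `CC(C)(Br)[CH2:2][OH:8]` C2 holds two hydrogens and O8 holds one. The drawing leaves open how high the path climbs and how the four bonds move against each other.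

For what comes, the level is B3LYP-D3(BJ)/def2-SVP in the gas phase, the energies are given in electronic energy and a barrier is counted from the complex of the two partners, unless something else is named. Bond orders are Wiberg bond orders in the IAO basis.

For H7 and H1 in the calculation, at 25% of the stretch of the path in which the bonds change, the electronic energy at B3LYP-D3(BJ)/def2-SVP in the gas phase is 5.9 kcal/mol above the complex of the two partners, with H7-O8 at 1.61 Å (bond order 0.13), H1-C2 at 1.68 Å (0.19), H7-N7 at 1.05 Å (0.76), B1-H1 at 1.26 Å (0.76).

Where does the transition state lie? 39% of the stretch of the path in which the bonds change lies before the transition state. How high is that point? The calculation finds a barrier that comes to 7.4 kcal/mol in electronic energy above the complex of the two partners at B3LYP-D3(BJ)/def2-SVP in the gas phase. Beside it stands a barrier that comes to 11.4 kcal/mol in electronic energy above the complex of the two partners at ωB97M-V/def2-TZVP//B3LYP-D3(BJ)/def2-SVP in the gas phase.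

How far have the four bonds changed there? At the transition state the four forming and breaking bonds stand, on average, at 33% of their change in bond order; under 40% counts as early and over 60% as late, so it is early; the per cent of the stretch measures something else, the place on the way. How do the two bonds at H1 stand against the two at H7 at that point? At the transition state, H1-C2 is further along than H7-O8, and at the transition state, B1-H1 is further along than H7-N7.

Do H7-O8 and H7-N7 change together, or one after the other? Along the path H7-O8 and H7-N7 change together. And where along the stretch do these two bonds each reach the middle of their change? H7-O8 is half changed at 48% of the stretch of the path in which the bonds change, and H7-N7 is half changed at 49% of that stretch. The path runs in one stage.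

Then look at B1-H1 and H7-N7: at 76% of the stretch of the path in which the bonds change, the electronic energy at B3LYP-D3(BJ)/def2-SVP in the gas phase is 11.1 kcal/mol below the complex of the two partners, with H7-O8 at 0.98 Å (bond order 0.76), H1-C2 at 1.11 Å (0.84), H7-N7 at 1.73 Å (0.11), B1-H1 at 1.75 Å (0.11). At 76% of that stretch the path is not yet at its end: the energy there lies 11.5 kcal/mol above the minimum at the product end of the path. The calculation gives a reaction energy that comes to -22.6 kcal/mol in electronic energy between the minima at the two ends of the path at B3LYP-D3(BJ)/def2-SVP in the gas phase.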